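Seeing the structures, the forecaster thought the two carbons flanking the positive nitrogen should behave very differently. The step in question, with its atoms labelled for my own later reference: `C/[N+:8]([CH2-:2])=[CH:4]/[C:1](C)=O.COCC[C:6]#[CH:3]>>COCC[C:6]1=[CH:3][C@H:4]([C:1](C)=O)[N:8](C)[CH2:2]1`. The step drawn here, read from left to right, is a 1,3-dipolar cycloaddition of an azomethine ylide to an alkyne. Partner A is `[CH2-:2]/[N+:8](C)=[CH:4]\[C:1](C)=O`, which bears C1, C2, C4 and N8, and partner B is `[CH:3]#[C:6]CCOC`, which bears C3 and C6.

Reading the drawing slowly: in partner A, N8 carries a methyl group and stands between C2, a bare methylene end, and C4, which holds one hydrogen and the acetyl group through C1. In the drawing N8 holds the formal plus charge and C2 the formal minus. Partner B is a terminal alkyne: C3 carries the hydrogen, and C6 carries the methoxyethyl chain. Two bonds form, C4-C3 and C2-C6. A five-membered ring closes through N8, C2, C6, C3 and C4. C3-C6 is drawn triple on the left and double in the ring on the right, and C4-N8 goes from double to single.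

Now the forecast, kept apart from any number. The forecaster reasoned that the unsubstituted methylene at C2 would carry the bulk of the nucleophilic charge. It argued that the acetyl group would drain electron density from C4 and make that carbon slower to bond. The forecaster concluded that C2-C6 should be clearly shorter than C4-C3 at the transition state, and it pictured C4-C3 as still quite long. The forecaster judged the whole reaction to be strongly exothermic. It reasoned that two new sigma bonds would replace one pi bond of the alkyne and the weak pi system of the dipole. The forecaster concluded that the transition state should be early. For the barrier, the forecaster thought of azomethine ylides as very reactive dipoles and of alkynes as decent partners. It assumed that the acetyl group would raise the barrier somewhat compared with a bare ylide, and it thought the functional in use would lean toward moderately high barriers. The forecaster guessed one figure for the barrier and one length for each forming bond.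

On to the calculation. The path has a single stage, and at its transition state the acetyl carbonyl group is s-cis. That word means the oxygen of the non-reacting carbonyl group on C4 lies on the same side of its bond to C4 as the double bond from C4 to N8.

Take the forming bonds one at a time, beginning at the acetyl end. The optimised saddle point has a C4-C3 distance of 2.50 Å at the transition state. The forecast of 2.48 Å for C4-C3 proved 0.02 Å too short, which counts as a hit. At the methylene end, the same structure has a C2-C6 distance of 2.26 Å. The forecast of 2.25 Å for C2-C6 proved 0.01 Å too short, which counts as a hit. C4-C3 at the transition state, 2.50 Å, is longer than C2-C6, 2.26 Å. For scale, the closed ring carries a C4-C3 distance of 1.52 Å at the product end of the path and a C2-C6 distance of 1.51 Å.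

Distances alone leave open how much bonding exists at the saddle point. By bond order is meant the Wiberg bond order in the IAO basis, by charge the IAO charge, at B3LYP-D3(BJ)/def2-SVP. The two new bonds show C4-C3 with a bond order of 0.21 at the transition state and C2-C6 with a bond order of 0.30. The bonds present from the start stand as C3-C6 with a bond order of 2.55, C4-C1 with a bond order of 1.17 and C2-N8 with a bond order of 1.38. Now the question of how far along the saddle point sits. C4-C3 stands at 20% of its change in bond order, and C2-C6 stands at 29% of its change in bond order. On average the two forming bonds stand at 24% of their change in bond order. The blind forecast that the transition state would be early holds: the transition state is early.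

A quick note on the alkyne carbons, each taken at both ends of the stretch. The path goes from -0.23 e on C3 at the reactant end of the path to -0.25 e on C3 at the transition state. The partner carbon goes from -0.04 e on C6 at the reactant end of the path to -0.06 e on C6 at the transition state.

The frontier orbitals are worth writing down, one partner at a time. Partner A has the HOMO of partner A at -5.2 eV at B3LYP-D3(BJ)/def2-SVP and the LUMO of partner A at -1.3 eV at B3LYP-D3(BJ)/def2-SVP. Partner B has the HOMO of partner B at -6.7 eV at B3LYP-D3(BJ)/def2-SVP and the LUMO of partner B at 0.9 eV at B3LYP-D3(BJ)/def2-SVP. The gap from the HOMO of partner B to the LUMO of partner A at B3LYP-D3(BJ)/def2-SVP, 5.5 eV, is smaller than the gap from the HOMO of partner A to the LUMO of partner B at B3LYP-D3(BJ)/def2-SVP, 6.1 eV.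

The energies come at the end of these notes. Energies are given in electronic energy at M06-2X/def2-TZVP//B3LYP-D3(BJ)/def2-SVP in the gas phase and a barrier is counted from the separated molecules, unless something else is named. Over the whole step the calculation arrives at a -64.4 kcal/mol reaction energy in electronic energy between the separate, relaxed molecules of the two sides at M06-2X/def2-TZVP//B3LYP-D3(BJ)/def2-SVP in the gas phase. The cost of reaching the saddle point splits into three terms. The 9.6 kcal/mol of electronic energy to distort partner A, the 11.5 kcal/mol of electronic energy to distort partner B and the electronic interaction energy of -17.0 kcal/mol between them add up to the barrier of 4.1 kcal/mol in electronic energy above the separated molecules at B3LYP-D3(BJ)/def2-SVP in the gas phase. The electronic distortion energy of partner A at B3LYP-D3(BJ)/def2-SVP in the gas phase, 9.6 kcal/mol, is smaller than that of partner B, 11.5 kcal/mol. The climb itself, on the energies named at the start of this paragraph, comes out as a barrier that comes to 9.1 kcal/mol in electronic energy above the separated molecules at M06-2X/def2-TZVP//B3LYP-D3(BJ)/def2-SVP in the gas phase. The blind forecast of 11.0 kcal/mol for the barrier in electronic energy above the separated molecules at M06-2X/def2-TZVP//B3LYP-D3(BJ)/def2-SVP in the gas phase proved 1.9 kcal/mol too high, which counts as a hit.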